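The step as drawn is `C(=O)([C@@H]1C[C@H](C[N:5]1CCC=C(c1ccccc1)c1ccccc1)O)O.C[CH2:7][Br:1]>>C[CH2:7][N@+:5]1(CCC=C(c2ccccc2)c2ccccc2)C[C@H](O)C[C@H]1C(=O)O.[Br-:1]`. N5 is a ring atom of the substrate and carries three carbons: a ring methylene, the ring carbon that bears the carboxylic acid group, and a chain of two methylene groups that runs to a carbon-carbon double bond with two phenyl groups on its outer carbon. C7 is a methylene carbon that bears a methyl group and Br1. In the product N5 bears C7 as a fourth carbon and a formal positive charge, and Br1 stands apart as bromide. N5-C7 forms and C7-Br1 breaks.

The drawing shows a substitution of halide by a tertiary amine.

How high is the barrier of this step, and how many numbers can one saddle point carry under that word? For any height, a convention has to be named: gas-phase electronic energy is meant, measured from the separate molecules, unless said otherwise. The source of the structures and energies is OrbMol v2 (a neural network potential). In the calculation this step has a barrier of 25.6 kcal/mol above the separate molecules, in electronic energy. The path started from a single initial conformer.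

Does the kind of energy change that height? The next kind here, beyond the bare electronic energy, is free energy. In the treatment of low modes after Grimme, the entropy of each vibration lies between that of a harmonic oscillator and that of a free rotor, the softer the vibration the closer to the rotor, while zero-point energy and enthalpy stay harmonic. With that treatment the step has a barrier of 40.7 kcal/mol above the separate molecules, in free energy (1 atm, 298 K, Grimme's treatment of low modes). Between these two kinds of energy, in free energy, the barrier counted from the isolated molecules is 15.1 kcal/mol above its value in electronic energy.

From where is the barrier counted? The two molecules can be taken apart, or they can be taken as the pair that they form. The other zero gives a barrier of 30.4 kcal/mol above the complex of both partners, in electronic energy. Counting from the two partners' complex instead of the separated molecules adds 4.8 kcal/mol to the electronic barrier. The same saddle point also has a barrier of 33.9 kcal/mol above the complex of both partners, in free energy. The potential mimics ωB97M-V with def2-TZVPD.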